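What sits on the reacting atoms? The drawing settles it: `FC(F)(F)c1cccc(/[N:7]=[CH:1]/[CH:3]=[CH:9]\[CH3:6])c1>>FC(F)(F)c1cccc([NH:7]/[CH:1]=[CH:3]\[CH:9]=[CH2:6])c1`. On the left, N7 carries an aryl ring with a trifluoromethyl group and is double-bonded to C1. C1 is joined to C3, C3 is double-bonded to C9, and C9 bears the methyl carbon C6, which holds H6. Which bonds must change? H6-N7 forms and H6-C6 breaks. Along the chain, C6-C9 rises to a double bond, C9-C3 drops to a single bond, C3-C1 rises to a double bond, and C1-N7 drops to a single bond.

The step drawn here, read from left to right, is a [1,5] sigmatropic shift of hydrogen from a methyl group, cis to the imine carbon and facing the lone pair of nitrogen, to the nitrogen of a 1-azadiene, giving a dienamine.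

What should this cost? The forecaster reasoned that pulling a hydrogen off a methyl carbon should be hard. It expected the nitrogen lone pair to take up the hydrogen more readily than a carbon end would, and it thought the trifluoromethyl-bearing ring should make the forming bond to nitrogen more comfortable. The forecaster judged that the methyl carbon-hydrogen bond would still set the price. And where should the step end? The forecaster reasoned that an imine should lie below its enamine tautomer. It expected the new butadiene unit and the lone pair feeding the electron-poor ring to narrow that gap, with the product still lying above the reactant.

A number needs its terms: unless something else is named, barriers are counted from the reactant at its lowest located minimum and given in electronic energy, in the gas phase, at ωB97M-V/def2-TZVP//B3LYP-D3(BJ)/def2-SVP. The calculation finds a barrier of 28.9 kcal/mol in electronic energy above the reactant at its lowest located minimum at ωB97M-V/def2-TZVP//B3LYP-D3(BJ)/def2-SVP in the gas phase. The blind forecast of 34.0 kcal/mol for the barrier in electronic energy above the reactant at its lowest located minimum at ωB97M-V/def2-TZVP//B3LYP-D3(BJ)/def2-SVP in the gas phase turned out 5.1 kcal/mol too high.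

But which kind of energy is meant? Next on the ladder comes a barrier of 26.2 kcal/mol in electronic energy with zero-point energy above the reactant at its lowest located minimum at ωB97M-V/def2-TZVP//B3LYP-D3(BJ)/def2-SVP in the gas phase. The enthalpy of activation is the difference in enthalpy between the transition state and the reactant. Here the calculation has a barrier of 25.5 kcal/mol in enthalpy above the reactant at its lowest located minimum at ωB97M-V/def2-TZVP//B3LYP-D3(BJ)/def2-SVP in the gas phase. What does free energy say? The harmonic treatment yields a barrier of 27.5 kcal/mol in free energy (harmonic, 1 atm) above the reactant at its lowest located minimum at ωB97M-V/def2-TZVP//B3LYP-D3(BJ)/def2-SVP in the gas phase. Does the standard state matter? Changing it brings a barrier of 27.5 kcal/mol in free energy (harmonic, 1 M) above the reactant at its lowest located minimum at ωB97M-V/def2-TZVP//B3LYP-D3(BJ)/def2-SVP in the gas phase. And the low modes? Their treatment brings a barrier of 27.2 kcal/mol in free energy (low modes after Grimme, 1 atm) above the reactant at its lowest located minimum at ωB97M-V/def2-TZVP//B3LYP-D3(BJ)/def2-SVP in the gas phase. With the standard state changed as well, the figure stands as a barrier of 27.2 kcal/mol in free energy (low modes after Grimme, 1 M) above the reactant at its lowest located minimum at ωB97M-V/def2-TZVP//B3LYP-D3(BJ)/def2-SVP in the gas phase.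

One question remains: counted from where? The minimum at the reactant end of the path is a starting point of its own. From it, the calculation reaches a barrier of 29.0 kcal/mol in electronic energy above the minimum at the reactant end of the path at ωB97M-V/def2-TZVP//B3LYP-D3(BJ)/def2-SVP in the gas phase.

Where does the step lead? The path has a reaction energy that comes to 0.1 kcal/mol in electronic energy between the minima at the two ends of the path at B3LYP-D3(BJ)/def2-SVP in the gas phase. The same path carries a reaction energy that comes to 1.7 kcal/mol in electronic energy between the minima at the two ends of the path at ωB97M-V/def2-TZVP//B3LYP-D3(BJ)/def2-SVP in the gas phase. The two species give a reaction energy that comes to 0.6 kcal/mol in electronic energy between the reactant and the product, each at its lowest located minimum at ωB97M-V/def2-TZVP//B3LYP-D3(BJ)/def2-SVP in the gas phase. The blind forecast of 4.0 kcal/mol for the reaction energy in electronic energy between the reactant and the product, each at its lowest located minimum at ωB97M-V/def2-TZVP//B3LYP-D3(BJ)/def2-SVP in the gas phase turned out 3.4 kcal/mol too high.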